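`COC(OC)[C:6]1=[CH:2][CH:8]=[CH:5][C@@H:1]1[B:3](C)C>>COC(OC)[C:6]1=[CH:1][C@@H:5]([B:3](C)C)[CH:8]=[CH:2]1`

`C[B:3](C)[C@H:1]1[CH:5]=[CH:8][CH:2]=[C:6]1C1CC1>>C[B:3](C)[C@@H:5]1[CH:1]=[C:6](C2CC2)[CH:2]=[CH:8]1`

One class holds both reactions shown: taken from left to right as drawn, either one is a [1,5]-sigmatropic shift of a boryl group around a cyclopentadiene ring.

Both the dimethoxymethyl member and the cyclopropyl member carry a dimethylboryl group on a five-membered carbon ring. On the left-hand side of each reaction, B3 stands on C1, the ring carbon with four single bonds, and the ring double bonds are C2-C6 and C5-C8. The right-hand side is an isomer with B3 on C5, which has the four single bonds there. Relative to the left-hand side, it has the new bond B3-C5 and double bonds at C1-C6 and C8-C2; B3-C1 is lost, and C2-C6 and C5-C8 are single bonds. The one group changed from one member to the other is the substituent on C6: a dimethoxymethyl group in the dimethoxymethyl member, a cyclopropyl group in the cyclopropyl member. C6 bears no boron on either side, and it is an end of both C1-C6 and C2-C6. On the left-hand side, the group's ring atom C6 is next to C1, the carbon bearing boron. On the right-hand side, C1 lies between C6 and C5, and the group's ring atom stands two ring bonds from the carbon bearing boron.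

Both reaction energies are defined alike: the difference between the reactant and the product, each at its lowest located minimum, with the left-hand side subtracted; what is compared throughout is the electronic reaction energy in the gas phase; reactants and products keep the structures optimised at B3LYP-D3(BJ)/def2-SVP, at whichever level their energy is computed; a difference of 1.0 kcal/mol or less is too close to call; above that, the lower reaction energy is the more negative or less positive one.

The reaction energies at B3LYP-D3(BJ)/def2-SVP are 3.5 kcal/mol (the dimethoxymethyl member) and 1.1 kcal/mol (the cyclopropyl member); the cyclopropyl member's reaction energy is the lower of the two, by 2.4 kcal/mol.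

The dimethoxymethyl member has a reaction energy of 2.6 kcal/mol at ωB97M-V/def2-TZVP, the cyclopropyl member one of 0.7 kcal/mol; the two differ by 1.9 kcal/mol, with the cyclopropyl member the lower.

Subtracting the dimethoxymethyl member's reaction energy from the cyclopropyl member's gives the energy of a formal exchange: the cyclopropyl member's reaction forwards, the dimethoxymethyl member's backwards.

The shifts from B3LYP-D3(BJ)/def2-SVP to ωB97M-V/def2-TZVP are -0.9 kcal/mol (the dimethoxymethyl member) and -0.4 kcal/mol (the cyclopropyl member): the difference goes from -2.4 kcal/mol to -1.9 kcal/mol, a change of 0.5 kcal/mol.

The count for this class covers 71 pairs built from 53 reactions: this change of level shifts a reaction energy by 0.9 kcal/mol and the difference within a pair by 0.6 kcal/mol, median sizes; in eight pairs out of ten the difference changes by at most 1.0 kcal/mol; a lower member is named at B3LYP-D3(BJ)/def2-SVP in 49 pairs; at ωB97M-V/def2-TZVP that member stays lower in 31, gives way in none, and the call is too close in 18; this pair is part of that count.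

In the case of one more pair from this class, the difference at B3LYP-D3(BJ)/def2-SVP serves as the estimate at ωB97M-V/def2-TZVP, to within 1.0 kcal/mol eight times out of ten; the lower member stays the lower in 31 of 49 pairs that can be ranked; the 0.6 kcal/mol of a difference compares with 0.9 kcal/mol for a reaction energy on its own: larger, though not double; the counts compare one setting with the other and give no verdict on either level.

This pair: a change of 0.5 kcal/mol in the difference, within the 1.0 kcal/mol that covers eight pairs in ten; the ranking is the same both times: the cyclopropyl member lies lower at B3LYP-D3(BJ)/def2-SVP and at ωB97M-V/def2-TZVP.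

How often such an estimate holds was counted on some computed cases of the class; for further cases it may hold less often.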